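`C=CC[N+:8](=[CH2:5])[O-:4].CN(C)C(=O)[C:9]#[CH:6]`

Start with the nitrogen atom N8 of `C=CC[N+:8](=[CH2:5])[O-:4]`. Three groups sit on it: an allyl group, the methylene carbon C5, joined to N8 by a double bond, and the oxygen O4, joined to N8 by a single bond. N8 carries a positive formal charge and O4 a negative one. C5 bears two hydrogens. The allyl group has a carbon-carbon double bond of its own, and it stands unchanged on both sides of the drawing.

The partner `CN(C)C(=O)[C:9]#[CH:6]` has a triple bond between C9 and C6. C9 carries the dimethylamide group, attached through its carbonyl carbon, and C6 carries one hydrogen. The product is `C=CC[N:8]1[CH2:5][C:9](C(=O)N(C)C)=[CH:6][O:4]1`.

The step drawn here, read from left to right, is a 1,3-dipolar cycloaddition of a nitrone to an alkyne.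

Reading across the drawing, C5 is now bonded to C9, and O4 is bonded to C6. Two bonds form, C5-C9 and O4-C6, and the product holds a five-membered ring of N8, C5, C9, C6 and O4. C5-N8 drops to a single bond. C9-C6 is a double bond in the product, with the dimethylamide group on C9. The allyl group stays on N8, and the ring carries no formal charges.

Two things are open: where the transition state lies, and whether the two new bonds change together or one after the other. For the energies that come, unless something else is named, barriers are counted from the complex of the two partners and given in electronic energy, in the gas phase, at B3LYP-D3(BJ)/def2-SVP. In the same way, by bond order is meant the Wiberg bond order in the IAO basis.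

Take the distances from C5 to C9 and from O4 to C6: the point at 25% of the stretch of the path in which the bonds change has an electronic energy at B3LYP-D3(BJ)/def2-SVP in the gas phase of 9.2 kcal/mol above the complex of the two partners, with 2.47 Å for C5-C9 (bond order 0.14), 2.16 Å for O4-C6 (0.21).

Where does the transition state lie? The transition state is reached at 41% of the stretch of the path in which the bonds change.

How high is it? The computed climb comes out as a barrier of 11.8 kcal/mol at B3LYP-D3(BJ)/def2-SVP in the gas phase, in electronic energy, above the complex of the two partners. Beside it stands a barrier of 14.7 kcal/mol at ωB97M-V/def2-TZVP//B3LYP-D3(BJ)/def2-SVP in the gas phase, in electronic energy, above the complex of the two partners.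

How far have the forming bonds C5-C9 and O4-C6 come there? The two forming bonds have made 31% of their change in bond order at the transition state, on average: by that measure (under 40% early, over 60% late) it is early; where it lies on the way, in per cent of the stretch, is another measure.

Which of the two has come further at the transition state? At the transition state, O4-C6 and C5-C9 are about equally far along.

Along the whole path, do O4-C6 and C5-C9 change together or one after the other? Along the path O4-C6 and C5-C9 change together. The path runs in one stage.

Look again at C5-C9 and O4-C6: the point at 50% of the stretch of the path in which the bonds change has an electronic energy at B3LYP-D3(BJ)/def2-SVP in the gas phase of 10.7 kcal/mol above the complex of the two partners, with 2.15 Å for C5-C9 (bond order 0.41), 1.90 Å for O4-C6 (0.50).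

At 50% of that stretch the path is not yet at its end: the energy there lies 55.0 kcal/mol above the minimum at the product end of the path. In the calculation the step has a -44.3 kcal/mol reaction energy at B3LYP-D3(BJ)/def2-SVP in the gas phase, in electronic energy, between the minima at the two ends of the path.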